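`COc1ccc(/[N:4]=[CH:1]/[CH:7]=[C:9](C)[CH3:3])cc1>>COc1ccc([NH:4]/[CH:1]=[CH:7]\[C:9](C)=[CH2:3])cc1`

`C[C:9]([CH3:3])=[CH:7]/[CH:1]=[N:4]/c1ccc([N+](=O)[O-])cc1>>C[C:9](=[CH2:3])/[CH:7]=[CH:1]\[NH:4]c1ccc([N+](=O)[O-])cc1`

One class holds both reactions shown: taken from left to right as drawn, either one is a [1,5] sigmatropic shift of hydrogen from a methyl group, cis to the imine carbon and facing the lone pair of nitrogen, to the nitrogen of a 1-azadiene, giving a dienamine.

Only one thing differs between the two structures: the group on N4. The 4-methoxyphenyl member has a 4-methoxyphenyl ring there, the 4-nitrophenyl member a 4-nitrophenyl ring. Left-hand side, both members: an imine with N4 double-bonded to C1, then C7 on C1, C7 double-bonded to C9, and C9 carrying two methyl groups. One of those methyl carbons is C3, and it holds the hydrogen H3. Right-hand side, both members: the former H3 stands on N4, and C3 is a methylene end on C9. Bond by bond: H3-N4 forms and H3-C3 breaks. C3-C9 rises to a double bond, and C7-C1 rises to a double bond. C9-C7 drops to a single bond, and C1-N4 drops to a single bond. Now the place of the group. On the left-hand side the ring is bonded directly to N4 through a ring carbon, so it stands on an atom whose bonds change. On the right-hand side it is on N4 as well, and N4 now bears the former H3 too. From N4 to C3 along the chain is four bonds. The methoxy or nitro substituent itself stands para on the ring, on each side on no atom whose bonds change and next to none.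

A difference of 1.0 kcal/mol or less is too close to call; above that, the lower reaction energy is the more negative or less positive one; one definition serves both members: right-hand side less left-hand side, taken between the reactant and the product, each at its lowest located minimum; the reaction energies compared are electronic ones, from the single level B3LYP-D3(BJ)/def2-SVP; the same structures, those optimised in the gas phase, are used in both media.

The 4-methoxyphenyl member has a reaction energy of 2.7 kcal/mol in the gas phase, the 4-nitrophenyl member one of 0.6 kcal/mol: the 4-nitrophenyl member is lower in reaction energy by 2.1 kcal/mol.

Taken in a conductor-like polarizable continuum model of toluene, the reaction energy is 2.2 kcal/mol in the 4-methoxyphenyl member's case and -0.4 kcal/mol in the 4-nitrophenyl member's; the difference comes to 2.6 kcal/mol, and the lower value belongs to the 4-nitrophenyl member.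

Subtracting the 4-methoxyphenyl member's reaction energy from the 4-nitrophenyl member's gives the energy of a formal exchange: the 4-nitrophenyl member's reaction forwards, the 4-methoxyphenyl member's backwards.

The 4-methoxyphenyl member's reaction energy shifts by -0.5 kcal/mol between the gas phase and the conductor-like model of toluene; the 4-nitrophenyl member's shifts by -1.0 kcal/mol; the difference reads -2.1 kcal/mol in the gas phase and -2.6 kcal/mol in the conductor-like model of toluene and so changes by 0.5 kcal/mol.

The count for this class covers 146 pairs built from 120 reactions: a reaction energy shifts by 0.4 kcal/mol in the median, a difference by 0.5 kcal/mol (sizes only); eight in ten differences change by 0.9 kcal/mol at most; ranking is possible in the gas phase for 95 pairs: in the conductor-like model of toluene the ranking comes out the same in 87, opposite in none, too close to call in 8; this pair was itself counted for the class.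

For a pair of the class that was not counted, the difference in the conductor-like model of toluene can be put equal to the one in the gas phase, a rule that is off by 0.9 kcal/mol or less eight times out of ten; the lower member stays the lower in 87 of 95 pairs that can be ranked; for a single reaction energy the median shift, 0.4 kcal/mol, is not above the 0.5 kcal/mol by which a difference changes; what is measured is the change of medium, not the error of the continuum model.

In this pair the difference changes by 0.5 kcal/mol, within the rule's 0.9 kcal/mol; the ranking is the same both times: the 4-nitrophenyl member lies lower in the gas phase and in the conductor-like model of toluene.

How often such an estimate holds was counted on some computed cases of the class; for further cases it may hold less often.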